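`CC(=O)[N-:2]/[N+:1](C)=[N:7]/C.C1CC1[CH:9]=[CH2:6]`

Two bonds have to be made, N7-C9 and N2-C6, and none has to be broken outright in `CC(=O)[N-:2]/[N+:1](C)=[N:7]/C.C1CC1[CH:9]=[CH2:6]>>CC(=O)[N:2]1[N:1](C)[N:7](C)[C@@H:9](C2CC2)[CH2:6]1`. As drawn, from left to right, this step is a 1,3-dipolar cycloaddition of an azimine to an alkene. On the left stands `C/[N:7]=[N+:1](\C)[N-:2]C(C)=O`, an open chain of three nitrogens. N2 at one end carries the formal negative charge and an acetyl group. N1 in the middle carries the formal positive charge and a methyl group. N7 at the other end is double-bonded to N1 and has a methyl group of its own. The partner, `[CH2:6]=[CH:9]C1CC1`, is an alkene with a cyclopropyl group and one hydrogen on C9, while C6 is its methylene end. On the right stands `CC(=O)[N:2]1[CH2:6][C@H:9](C2CC2)[N:7](C)[N:1]1C`, a five-membered ring of three nitrogens and two carbons. The new N7-C9 bond joins the methyl-bearing end nitrogen to the carbon with the cyclopropyl group. The new N2-C6 bond joins the acetyl-bearing nitrogen to the methylene carbon. N7-N1 drops to a single bond, and C9-C6 drops to a single bond as well. N1 and N2 carry no formal charge in the ring, and C9 is drawn there with a defined configuration. The energies are electronic, in the gas phase; one set of geometries, optimised at B3LYP-D3(BJ)/def2-SVP, serves both levels; by reaction energy is meant the difference between the separate, relaxed molecules of the two sides. This step's reaction energy is -46.4 kcal/mol at M06-2X/def2-TZVP and -48.6 kcal/mol at ωB97M-V/def2-TZVP; the shift is -2.2 kcal/mol. Over 232 counted steps of this class, shifts run from -2.6 kcal/mol to -1.2 kcal/mol in eight cases of ten, with a median of -2.1 kcal/mol; this step, one of those counted, lies inside that span. With a further step of this class in hand, the reaction energy at ωB97M-V/def2-TZVP is estimated as the one at M06-2X/def2-TZVP less 2.1 kcal/mol; the margin is 0.9 kcal/mol (how far the span above reaches from its median); such a margin covers the move from one level to the other and says nothing of the error left at the second. This step by the rule: -46.4 kcal/mol less 2.1 kcal/mol comes to -48.5 kcal/mol; the value computed at ωB97M-V/def2-TZVP is -48.6 kcal/mol, a gap of 0.1 kcal/mol, inside the margin.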